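Which groups sit on or next to the reacting atoms? The step as drawn is `Fc1ccccc1[C:8]#[C:5][CH2:2][B:4]1OCCO1.[CH2:7]=[O:1]>>Fc1ccccc1[C:8](=[C:5]=[CH2:2])[CH2:7][O:1][B:4]1OCCO1`.

The step drawn here, read from left to right, is a propargylboration of an aldehyde, in which the far end of the triple bond takes the carbonyl carbon over a ring of six.

What stands on the left? One molecule is an alkyne. C8 carries a benzene ring, and that ring has a fluorine on the carbon next to the point of attachment. C5, the other carbon of the triple bond, carries the methylene carbon C2, and C2 carries the boron atom B4. The boron belongs to a ring of five atoms, completed by two oxygens and a two-carbon bridge between them. The other molecule is formaldehyde: C7 has two hydrogens and a double bond to O1.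

What stands on the right? A single molecule, an allene. C2, C5 and C8 lie in a chain joined by two double bonds, with C2 as a terminal methylene end. C8 carries the fluorophenyl ring and C7. C7 is now a methylene carbon bonded to O1, and O1 is bonded to B4. The boron has three oxygens around it and no carbon.

Which bonds are new, and which are gone? Two bonds form: C8-C7 and B4-O1. C2-B4 breaks.

Which bonds stay but change their drawn order? C5-C2 rises to a double bond. O1-C7 drops to a single bond. C8-C5 is drawn triple on the left and double on the right.

By reaction energy is meant the difference between the separate, relaxed molecules of the two sides; the two levels differ in how the energy is computed, not in the structures: the geometries are those of B3LYP-D3(BJ)/def2-SVP; all energies are electronic energies in the gas phase. This step's reaction energy is -46.2 kcal/mol at M06-2X/def2-TZVP and -44.5 kcal/mol at ωB97M-V/def2-TZVP: a shift of +1.7 kcal/mol. Among the 48 steps counted for this class, the shift has its median at +1.8 kcal/mol; +1.3 kcal/mol to +2.3 kcal/mol holds eight of ten; this step, not one of those counted, lies inside that span. As to a further step of the class, its reaction energy at M06-2X/def2-TZVP plus 1.8 kcal/mol stands for the one at ωB97M-V/def2-TZVP; 0.5 kcal/mol is the margin, as far as that span reaches from the median; the margin tells how well the one level can stand in for the other in this class, not how accurate either is. Applied to this step, the rule turns -46.2 kcal/mol into -44.4 kcal/mol (plus 1.8 kcal/mol); the calculation at ωB97M-V/def2-TZVP has -44.5 kcal/mol; the difference, 0.1 kcal/mol, is inside the margin; the rule aside, 1.7 kcal/mol separates the value at M06-2X/def2-TZVP from the value at ωB97M-V/def2-TZVP.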